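What does "the barrier" mean for the step `COC(=O)[C:9]([C:7](C)=[CH2:5])=[CH2:8].c1coc([CH:4]=[O:2])n1>>COC(=O)[C:9]1=[C:7](C)[CH2:5][C@@H:4](c2ncco2)[O:2][CH2:8]1`, and how high is it?

In `[CH2:5]=[C:7](C)[C:9](=[CH2:8])C(=O)OC` the ester group sits on C9 and a methyl group sits on C7. C9 carries the methylene end C8, and C7 carries the methylene end C5. In `[O:2]=[CH:4]c1ncco1` the oxazole ring sits on C4, the aldehyde carbon that bears O2. Two bonds form, C5-C4 and C8-O2. C7-C9 rises to a double bond. C5-C7, C9-C8 and C4-O2 each drop to a single bond. The product ring holds six atoms. The step drawn here, read from left to right, is a hetero-Diels-Alder reaction of a diene with a heterodienophile.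

The forecaster reasoned that a carbonyl would be a reluctant partner for this diene. It expected such a partner to work best with electron-rich dienes. It thought the ester group on C9 would make this diene electron-poor. It thought the oxazole ring would withdraw electron density as well. The forecaster concluded that neither partner would be a strong donor. It expected scant help from charge transfer at the transition state and a raised barrier. The forecaster reasoned that turning a carbon-carbon pi bond and a carbon-oxygen pi bond into two sigma bonds would release energy. It expected less release than from an all-carbon cycloaddition because the carbonyl pi bond would be strong and the aldehyde would lose conjugation with the oxazole ring. It thought conjugation of the ester group with the new double bond would partly compensate.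

Unless the sentence names something else, read every energy as electronic energy at ωB97M-V/def2-TZVP on geometries from B3LYP-D3(BJ)/def2-SVP in the gas phase and every barrier as measured from the separated molecules. The path computed for this step runs through the exo saddle point, though the endo one is lower in energy. The calculation gives a 19.0 kcal/mol barrier at ωB97M-V/def2-TZVP//B3LYP-D3(BJ)/def2-SVP in the gas phase, in electronic energy, above the separated molecules. On the height of this climb, the blind forecast of 27.0 kcal/mol for the barrier in electronic energy above the separated molecules at ωB97M-V/def2-TZVP//B3LYP-D3(BJ)/def2-SVP in the gas phase lies 8.0 kcal/mol over the calculated value.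

A second zero is the complex that the two partners form, and above it stands a 24.6 kcal/mol barrier at ωB97M-V/def2-TZVP//B3LYP-D3(BJ)/def2-SVP in the gas phase, in electronic energy, above the complex of the two partners. Counted from the complex of the two partners the barrier in electronic energy at B3LYP-D3(BJ)/def2-SVP in the gas phase is 6.8 kcal/mol higher than counted from the separated molecules. One caution: in a basis of this size each partner borrows the other's basis functions once the two are close, which lowers the complex and the transition state by a few kcal/mol against the separated molecules (basis-set superposition).

The level of theory is the other choice. With the saddle point and the minima on both sides kept as optimised at B3LYP-D3(BJ)/def2-SVP, the barrier in electronic energy above the separated molecules in the gas phase comes to 13.5 kcal/mol at B3LYP-D3(BJ)/def2-SVP, 17.0 kcal/mol at B3LYP-D3(BJ)/def2-TZVP, 19.0 kcal/mol at M06-2X/def2-TZVP, 20.8 kcal/mol at ωB97X-D/def2-TZVP and 19.0 kcal/mol at ωB97M-V/def2-TZVP. Read as shifts, from B3LYP-D3(BJ)/def2-SVP to B3LYP-D3(BJ)/def2-TZVP//B3LYP-D3(BJ)/def2-SVP the barrier, counted from the separated molecules, rises by 3.5 kcal/mol; both barriers are in electronic energy in the gas phase. Next, from B3LYP-D3(BJ)/def2-SVP to M06-2X/def2-TZVP//B3LYP-D3(BJ)/def2-SVP the barrier, counted from the separated molecules, rises by 5.5 kcal/mol; both barriers are in electronic energy in the gas phase. Finally, from B3LYP-D3(BJ)/def2-SVP to ωB97X-D/def2-TZVP//B3LYP-D3(BJ)/def2-SVP the barrier, counted from the separated molecules, rises by 7.3 kcal/mol; both barriers are in electronic energy in the gas phase.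

The step leads to the product ring. The path has a reaction energy of -20.7 kcal/mol at B3LYP-D3(BJ)/def2-SVP in the gas phase, in electronic energy, between the minima at the two ends of the path. It also has a reaction energy of -23.0 kcal/mol at ωB97M-V/def2-TZVP//B3LYP-D3(BJ)/def2-SVP in the gas phase, in electronic energy, between the minima at the two ends of the path. The step shows a reaction energy of -33.2 kcal/mol at ωB97M-V/def2-TZVP//B3LYP-D3(BJ)/def2-SVP in the gas phase, in electronic energy, between the separate, relaxed molecules of the two sides. The blind forecast of -20.0 kcal/mol for the reaction energy in electronic energy between the separate, relaxed molecules of the two sides at ωB97M-V/def2-TZVP//B3LYP-D3(BJ)/def2-SVP in the gas phase lies 13.2 kcal/mol over the calculated value.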